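Exam question: in the step `CC(=O)[N-:5]/[N+:1](C)=[N:4]/C.COC(=O)[CH:7]=[CH2:8]>>COC(=O)[C@@H:7]1[N:5](C(C)=O)[N:1](C)[N:4](C)[CH2:8]1`, which bonds have to be made and broken, and what stands on each side?

Two bonds form, N4-C8 and N5-C7, and the double bonds N4-N1 and C8-C7 each drop to a single bond.

As drawn, from left to right, this step is a 1,3-dipolar cycloaddition of an azimine to an alkene.

The dipole is `CC(=O)[N-:5]/[N+:1](C)=[N:4]/C`, a chain of three nitrogens: the end atom N5 carries the formal negative charge and an acetyl group, the middle atom N1 carries the formal positive charge and a methyl group, and the other end atom N4, doubly bonded to N1, carries a methyl group.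

The alkene is `COC(=O)[CH:7]=[CH2:8]`, methyl acrylate, in which C7 bears the methyl ester group and one hydrogen, and C8 is the methylene end.

The acetyl-bearing end of the dipole, N5, meets the ester-bearing carbon C7, and the methyl-bearing end, N4, meets the methylene end C8.

The product is the single molecule `COC(=O)[C@@H:7]1[N:5](C(C)=O)[N:1](C)[N:4](C)[CH2:8]1`, a neutral saturated ring of five atoms, three nitrogens in a row and two carbons.

As drawn, the ester-bearing ring carbon C7 is a stereocentre on the product side, and the formal charges of N5 and N1 are gone.

In this class two molecules become one; the two reaction energies told here are taken between the separate, relaxed molecules of the two sides, as the product side's energy less the reactant side's; the level is B3LYP-D3(BJ)/def2-SVP in the gas phase, for geometries and harmonic frequencies too; each species counts as an ideal gas at 1 atm, 298.15 K.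

The electronic reaction energy of this step, -48.4 kcal/mol, becomes -29.7 kcal/mol in free energy: the correction amounts to +18.7 kcal/mol.

The entropy term alone comes to +15.1 kcal/mol: the product is one molecule where two moved and turned freely, and that motion is now vibration; the remaining +3.6 kcal/mol of the correction comes from zero-point energy and thermal enthalpy.

Class aside, over 22,021 computed steps in which two molecules become one, none larger than 28 non-hydrogen atoms, the correction has a median of +18.1 kcal/mol, and four in five lie between +16.1 kcal/mol and +19.7 kcal/mol; for a step whose class is not counted, that gives: electronic reaction energy plus 18.1 kcal/mol, margin 2.0 kcal/mol. The margin is too narrow for some kinds of joining, though, whose correction is only about 15 kcal/mol.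

Among 232 counted steps of this class the median correction is +19.0 kcal/mol; +17.4 kcal/mol to +19.8 kcal/mol holds four in five; the step told here stands inside that range.

With the class known, add 19.0 kcal/mol to a further step's electronic reaction energy to get the one in free energy, with a margin of 1.6 kcal/mol, that range's farthest reach from its median; it is the correction's spread that the margin measures: how accurate the reaction energy is at this level is another matter.

Worked on this step, the rule by the count of molecules gives -30.3 kcal/mol; computed: -29.7 kcal/mol; 0.6 kcal/mol apart, inside the count's margin of 2.0 kcal/mol.

The class's rule, worked likewise: -48.4 kcal/mol plus 19.0 kcal/mol gives -29.4 kcal/mol, 0.3 kcal/mol from the computed -29.7 kcal/mol, inside the class's margin of 1.6 kcal/mol; the nearer estimate is the class's.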